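I start from the drawing: `CC[N+:7](=[CH2:5])[O-:1].C[C:8](C)=[CH:2]C(F)F>>CC[N:7]1[CH2:5][C@@H:2](C(F)F)[C:8](C)(C)[O:1]1`. C5 is a methylene end, bonded to N7. N7 carries the ethyl group and O1. N7 bears the positive formal charge and O1 the negative one. On the other partner, C8 carries two methyl groups. C2 carries one hydrogen and the difluoromethyl group.

The step drawn here, read from left to right, is a 1,3-dipolar cycloaddition of a nitrone to an alkene.

I need two new bonds: C5-C2 forms and O1-C8 forms. So a ring closes. I count its members in the product: O1, N7, C5, C2, C8. That makes five atoms.

How high should the climb be? The forecaster thought the two methyl groups on C8 would raise the cost of the O1-C8 bond. It reasoned that the difluoromethyl group would help the C5-C2 bond. The forecaster judged that this help would partly compensate.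

And the whole step? The forecaster reasoned that two pi bonds would become two sigma bonds in a closed ring. It expected that change to be strongly downhill. It expected the two methyl groups to trim the energy released a little.

Now I fix my convention. The level is ωB97M-V/def2-TZVP//B3LYP-D3(BJ)/def2-SVP in the gas phase, the energies are given in electronic energy and a barrier is counted from the separated molecules, unless something else is named. The path computed for this step runs through the exo saddle point. The calculation finds a barrier of 11.1 kcal/mol above the separated molecules, in electronic energy at ωB97M-V/def2-TZVP//B3LYP-D3(BJ)/def2-SVP in the gas phase. The blind forecast of 14.0 kcal/mol for the barrier in electronic energy above the separated molecules at ωB97M-V/def2-TZVP//B3LYP-D3(BJ)/def2-SVP in the gas phase lies 2.9 kcal/mol over the calculated value.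

I go up the ladder one kind of energy at a time. Next comes a barrier of 12.4 kcal/mol above the separated molecules, in electronic energy with zero-point energy at ωB97M-V/def2-TZVP//B3LYP-D3(BJ)/def2-SVP in the gas phase. Then I reach a barrier of 11.8 kcal/mol above the separated molecules, in enthalpy at ωB97M-V/def2-TZVP//B3LYP-D3(BJ)/def2-SVP in the gas phase.

I take the free energy of activation as the gap in free energy between the saddle point and the starting point, the quantity on which a rate constant depends. In the calculation I read a barrier of 25.9 kcal/mol above the separated molecules, in free energy (harmonic, 1 atm) at ωB97M-V/def2-TZVP//B3LYP-D3(BJ)/def2-SVP in the gas phase. With the low modes treated after Grimme, I have a barrier of 26.2 kcal/mol above the separated molecules, in free energy (low modes after Grimme, 1 atm) at ωB97M-V/def2-TZVP//B3LYP-D3(BJ)/def2-SVP in the gas phase. I switch the standard state now and get a barrier of 24.4 kcal/mol above the separated molecules, in free energy (low modes after Grimme, 1 M) at ωB97M-V/def2-TZVP//B3LYP-D3(BJ)/def2-SVP in the gas phase. The harmonic treatment gives me a barrier of 24.0 kcal/mol above the separated molecules, in free energy (harmonic, 1 M) at ωB97M-V/def2-TZVP//B3LYP-D3(BJ)/def2-SVP in the gas phase.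

Now I move the zero. The two partners also form a complex, and that minimum is a starting point of its own. From it the calculation gives a barrier of 18.6 kcal/mol above the complex of the two partners, in electronic energy at ωB97M-V/def2-TZVP//B3LYP-D3(BJ)/def2-SVP in the gas phase. The same zero yields a barrier of 19.5 kcal/mol above the complex of the two partners, in free energy (low modes after Grimme, 1 atm) at ωB97M-V/def2-TZVP//B3LYP-D3(BJ)/def2-SVP in the gas phase. Counted from the complex of the two partners the barrier in electronic energy at B3LYP-D3(BJ)/def2-SVP in the gas phase is 11.0 kcal/mol higher than counted from the separated molecules. Keep basis-set superposition in mind: with a double-zeta basis, partners that sit close use each other's basis functions, so the complex and the saddle point both come out a few kcal/mol too low relative to the separated molecules.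

I turn to where the step leads. I note a -22.2 kcal/mol reaction energy between the minima at the two ends of the path, in electronic energy at B3LYP-D3(BJ)/def2-SVP in the gas phase. I find a -28.7 kcal/mol reaction energy between the minima at the two ends of the path, in electronic energy at ωB97M-V/def2-TZVP//B3LYP-D3(BJ)/def2-SVP in the gas phase. I also get a -36.8 kcal/mol reaction energy between the separate, relaxed molecules of the two sides, in electronic energy at ωB97M-V/def2-TZVP//B3LYP-D3(BJ)/def2-SVP in the gas phase. The blind forecast of -26.0 kcal/mol for the reaction energy in electronic energy between the separate, relaxed molecules of the two sides at ωB97M-V/def2-TZVP//B3LYP-D3(BJ)/def2-SVP in the gas phase lies 10.8 kcal/mol over the calculated value.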